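`FC(F)(F)c1ccc([S@@:3]([CH2:6][CH3:8])=[O:9])cc1`

Start with the groups at the reacting atoms: S3 carries O9, the ethyl chain through C6, and a benzene ring with a trifluoromethyl group para to the sulfur, while the other end of that chain, C8, is a methyl carbon bearing H8. The step as drawn: `FC(F)(F)c1ccc([S@@:3]([CH2:6][CH3:8])=[O:9])cc1>>[CH2:8]=[CH2:6].FC(F)(F)c1ccc([S:3][OH:9])cc1`. As drawn, from left to right, this step is a sulfoxide syn elimination. On the left stands one molecule, the aryl ethyl sulfoxide `[CH3:8][CH2:6][S@@:3](=[O:9])c1ccc(C(F)(F)F)cc1`, with its sulfur drawn as a stereocentre. On the right stand two molecules: ethene `[CH2:8]=[CH2:6]`, built from C6 and C8 with their hydrogens, and the sulfenic acid `[OH:9][S:3]c1ccc(C(F)(F)F)cc1`, in which O9 is a hydroxyl oxygen. Two bonds are gone on the product side. C6-S3 breaks, and the two-carbon unit is off the sulfur. H8-C8 breaks, and the methyl end has lost a hydrogen. One new bond stands there: H8-O9 forms, and that hydrogen is now on the oxygen. C8-C6 rises to a double bond, and both of its carbons are methylene ends. Sulfur and oxygen stay joined, with the link drawn double on the left and single on the right. The sulfur of the product carries no stereo mark.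

In this class one molecule becomes two; both reaction energies are differences between the separate, relaxed molecules of the two sides, product side less reactant side; the geometries, the harmonic frequencies and the energies all come from one level, B3LYP-D3(BJ)/def2-SVP in the gas phase. A correction of -3.1 kcal/mol leads from this step's reaction energy of 13.6 kcal/mol in electronic energy to 10.5 kcal/mol with zero-point energy. The correction is a change in zero-point energy, the energy that every vibration keeps even at absolute zero: one molecule ends as two, so some vibrations have turned into free motion, and the product side holds less zero-point energy. For the 8,144 computed steps of whatever class in which one molecule becomes two, the largest with 24 non-hydrogen atoms, the correction has a median of -3.8 kcal/mol, and four in five lie between -5.0 kcal/mol and -2.4 kcal/mol; for a step whose class is not counted, that gives: electronic reaction energy less 3.8 kcal/mol, margin 1.4 kcal/mol. Narrowed to this class (93 counted steps) the median correction is -2.9 kcal/mol and four in five fall between -3.2 kcal/mol and -2.5 kcal/mol; the step told here stands inside that range. With the class known, take 2.9 kcal/mol off a further step's electronic reaction energy to get the one with zero-point energy, with a margin of 0.4 kcal/mol (how far that range reaches from its median); both margins are on the correction between the two kinds of energy, neither on the level's own error. This step by the coarser rule: 9.8 kcal/mol, against 10.5 kcal/mol from the calculation, a gap of 0.7 kcal/mol, inside that rule's margin of 1.4 kcal/mol. Worked with the class's median, 13.6 kcal/mol less 2.9 kcal/mol comes to 10.7 kcal/mol, 0.2 kcal/mol from the computed 10.5 kcal/mol, inside the class's margin of 0.4 kcal/mol; on this step the class's rule is the closer of the two.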